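In `N[O:3][C@@H:5]1C[O:2][C@H:8]1O>>N[O:3][C@H:8](O)[C@@H:5]1C[O:2]1`, C8-O3 and C5-O2 have to form and C8-O2 and C5-O3 have to break: how high is the barrier of this step, and what margin does a further step of its class need?

Two carbon-oxygen bonds form and two carbon-oxygen bonds break: this step and the other members of its class, steps that start from one molecule, taken from two public data sets and computed anew, share this pattern of bonds. For the class it counts which bonds change and which of them share an atom, nothing else in the molecule; no member has more than 9 non-hydrogen atoms.

The reactant is a four-membered cyclic ether, an oxetane, whose ring runs from C5 through a methylene carbon to O2, then to C8 and back to C5. C5 carries a hydrogen and, outside the ring, O3, and O3 in turn carries an amino group. C8 carries a hydrogen and a hydroxyl group. Of the four reacting atoms, three are ring members and O3 is the exocyclic one. Each oxygen exchanges its carbon: O2 is bound to C8 in the reactant and to C5 in the product, O3 to C5 in the reactant and to C8 in the product. At the saddle point C8, O3, C5 and O2 form a ring of four atoms. The product is an epoxide, a new three-membered ring of C5, the methylene carbon and O2. C8 stands outside this ring as a substituent on C5, and it now bears O3 with its amino group, the hydroxyl group and its hydrogen.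

The two barriers are taken from the minimum at the reactant end of the path; one level serves throughout, B3LYP-D3(BJ)/def2-SVP in the gas phase, for geometries and harmonic frequencies too; in this class one molecule passes through the saddle point. The energy that vibrations keep at absolute zero, the zero-point energy, differs between starting point and saddle point: that difference is added to the electronic barrier. This step's barrier: 69.5 kcal/mol in electronic energy, 66.6 kcal/mol with zero-point energy; the correction is -2.9 kcal/mol. 127 of this class's steps give a median correction of -3.4 kcal/mol; their middle four fifths span -4.2 kcal/mol to -2.8 kcal/mol; the step told here lies inside that range. For a further step of the class: its electronic barrier less 3.4 kcal/mol, margin 0.8 kcal/mol: enough in at least four of five counted steps. The rule's answer for this step is 66.1 kcal/mol, the calculated barrier 66.6 kcal/mol; they part by 0.5 kcal/mol: inside the margin.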